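The question is how high the barrier of this step stands and how long its two changing bonds are at the transition state: `n1c(Nc2snc(c2)[C@@H](c2ncccc2)[N:8](CCC[CH2:1][Br:5])C(C)(C)C)c2ncc(-c3cn[nH]c3)n2cc1C>>c1[nH]ncc1-c1n2c(c(nc(c2)C)Nc2snc([C@@H](c3ncccc3)[N+:8]3(C(C)(C)C)CCC[CH2:1]3)c2)nc1.[Br-:5]`. The forecaster could see the structures and the bonds that change, but it could see no number of the calculation. The change drawn is a displacement of bromide by an amine of the same chain, which closes a ring.

The forecaster reasoned that N8 would attack C1 from the far side of the carbon-bromine bond. It reasoned that charge would separate with nothing around the molecule to shelter it, and it expected that to raise the barrier. N8 was expected to resist a fourth substituent because it carries a tert-butyl group and a branched carbon, and that should raise the barrier too. The forecaster thought the nearly collinear approach should also cost something in so small a ring. Against these costs it argued that the basic lone pair on N8 should help. It also thought that nearby hydrogens and the ammonium centre could steady the departing bromide, and that the large ring framework should spread the charge. The forecaster concluded that these factors would balance at one definite barrier. The forecaster expected C1-Br5 to be stretched well beyond its normal length at the transition state. N8-C1 should stay somewhat long because the groups on N8 would hold it back, yet the forecaster reasoned that the strong push needed to separate charge should bring N8 close.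

The source of the energies and structures is OrbMol v2 (a neural network potential). Values are gas-phase electronic energy, counted from the starting minimum, if nothing else is said. For the energy of the whole step the calculation returns a reaction energy that comes to 0.2 kcal/mol from one end of the path to the other, the products lying together as an ion pair. The height of the saddle point comes out as a barrier of 22.3 kcal/mol. The blind guess of 25.0 kcal/mol for the barrier was 2.7 kcal/mol too high. The path started from a single initial conformer.

Next come the two changing bonds. The Wiberg bond orders are those of GFN2-xTB. The saddle point has N8-C1 with a bond order of 0.28 in the transition state and C1-Br5 with a bond order of 0.57. For the new bond, the product has N8-C1 at 1.54 Å at the product end of the path. The computed saddle point has N8-C1 of length 2.16 Å at the saddle, and the guess of 2.10 Å for N8-C1 came out 0.06 Å too short. For the carbon-bromine bond, the reactant has C1-Br5 measuring 1.96 Å at the reactant end. The same saddle point has C1-Br5 measuring 2.50 Å at the saddle, and the forecast of 2.60 Å for C1-Br5 was 0.10 Å too long. The potential stands in for ωB97M-V/def2-TZVPD. The reaction energy is uphill only because nothing solvates the ions in the gas phase: in a polar solvent such a ring closure runs downhill, to the ammonium salt.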